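`[CH2:2]1[C@H](N(S(=O)(=O)c2c3c(nccc3)[nH]c2)C[CH2:1][N:6]1[C:4]([c:3]1[cH:5]sc(n1)N)=[O:7])C`

Every bond stays in place on both sides of this step: the piperazine ring, the methyl on that ring, the sulfonyl group on the far ring nitrogen and the aminothiazole on carbonyl carbon C4. You asked what it costs to turn the amide in this molecule: `[CH2:2]1[C@H](N(S(=O)(=O)c2c3c(nccc3)[nH]c2)C[CH2:1][N:6]1[C:4]([c:3]1[cH:5]sc(n1)N)=[O:7])C`. The moving part is C4-N6, which joins the carbonyl carbon to ring nitrogen N6. The step is a rotation around the bond from carbon to nitrogen in a tertiary amide. Ring carbons C1 and C2 are the methylene neighbours of N6, and C2 sits beside the methyl-bearing ring carbon. The source of both geometries and energies is a neural network potential, OrbMol v2.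

The forecaster saw the drawing, the type of step and a note on the start, and no number. It began from the ordinary gas-phase cost of turning a tertiary amide, reasoning that rotation had to break the donation of the nitrogen lone pair into the carbonyl. It then marked that cost down: the electron-rich aminothiazole competed with N6 in feeding the carbonyl, crowding between that ring and the methylenes destabilised the planar amide, and the sulfonyl group made N6 a slightly poorer donor. With no surroundings to help it, the polar planar form also gained nothing over the twisted saddle, and the forecaster settled on a figure typical of aroyl piperazines. It judged the end states almost equal, as they differed only in which methylene faced oxygen and the methyl probably lay away from the amide, and it placed the end a shade above the start. At the saddle, it reasoned, lost donation and a pyramidalised nitrogen had to stretch C4-N6.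

Now the calculation, beginning with the torsions that follow the turn itself. The torsion angle O7-C4-N6-C2 is about 180° in the first minimum, 65° in the transition state and about 0° in the second minimum. The torsion O7-C4-N6-C1 is about 10° in the first minimum, -67° in the transition structure and about -160° in the second minimum. C1 and C2 trade places: C1 is on the side of O7 in the first minimum, C2 in the second minimum.

The axis comes next. In the first minimum C4-N6 is 1.36 Å, at the transition state 1.43 Å, in the second minimum 1.36 Å. The guess for the axis at the saddle point, 1.44 Å, lay 0.01 Å too long.

Then look at nitrogen N6. The angle sum at N6 reads about 340° in the transition structure, against 359° in the first minimum and 357° in the second minimum. At the transition state both groups on N6 lean toward O7, one on each face of the carbonyl plane. Just one of the two ways over the top was computed.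

The carbonyl and the thiazole side follow. C4-O7 moves from 1.23 Å in the first minimum to 1.21 Å at the saddle and to 1.22 Å in the second minimum. C4-C3 is 1.48 Å in the transition structure, against 1.50 Å in the first minimum and 1.50 Å in the second minimum. The tilt about C4-C3, counted from flat, goes from about 15° in the first minimum to about 0° at the transition state and to about 15° in the second minimum.

The energies come last. The zero is the starting form, with gas-phase electronic energy. The rotation passes over a saddle point 23.9 kcal/mol above the start. A single starting conformer lies behind the barrier. For the barrier the forecast came to 15.0 kcal/mol, 8.9 kcal/mol too low. Counted from the start, the final form is 1.3 kcal/mol higher. On the end minus the start the forecaster gave 0.2 kcal/mol, which is 1.1 kcal/mol too low. OrbMol v2 mimics ωB97M-V with def2-TZVPD. The same saddle point gives a barrier of 22.6 kcal/mol for the way back.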